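`CC1(C)[CH:2]=[CH:3][C:7](C)=[CH:8]1`

Two methyl groups share the ring carbon that stands next to both C2 and C8, and a third methyl group sits on C7: `CC1(C)[CH:2]=[CH:3][C:7](C)=[CH:8]1>>CC1(C)[CH:2]2[CH:3]=[C:7](C)[CH:8]12`. The steps of one class all share one pattern of changing bonds between the same elements; in this step a carbon-carbon bond forms, a carbon-carbon single bond becomes a double bond and two carbon-carbon double bonds become single bonds; the members are steps that start from one molecule, taken from a public data set and computed anew. The sorting looks at the changing bonds and at which of them share an atom, at nothing beyond in the molecule; the members hold up to 10 non-hydrogen atoms. The reactant is a cyclopentadiene: a five-membered carbon ring of C2, C3, C7, C8 and the unlabelled saturated carbon with its two methyl groups. Its double bonds are C2-C3 and C7-C8, linked through the single bond C7-C3, so the four labelled atoms make up one diene chain with C2 and C8 at its ends. C2, C3 and C8 each bear one hydrogen, and C7 bears its methyl group and no hydrogen. Between the two chain ends, C8-C2 forms. C2-C3 drops to a single bond, C7-C8 drops to a single bond, and C7-C3 rises to a double bond. The bicyclic product, an isomer of the reactant, holds a new three-membered ring of C2, C8 and the dimethyl carbon, fused along C8-C2 to a new four-membered ring. C2 and C8 are now saturated carbons with one hydrogen each, and the double bond joins C3, with its hydrogen, to C7, with its methyl group. The two barriers are taken from the minimum at the reactant end of the path; one level serves throughout, B3LYP-D3(BJ)/def2-SVP in the gas phase, for geometries and harmonic frequencies too; in this class one molecule passes through the saddle point. No vibration is ever at rest; what all of them keep at absolute zero is the zero-point energy, and its change enters the barrier. The electronic barrier of this step, 88.9 kcal/mol, becomes 86.2 kcal/mol with zero-point energy: the correction amounts to -2.7 kcal/mol. Over 344 counted steps of the class: a median correction of -1.3 kcal/mol, -1.8 kcal/mol to -0.8 kcal/mol for four in five; this step's correction lies under that range. On a further step of the class take 1.3 kcal/mol off the electronic barrier and keep a margin of 0.5 kcal/mol: that held in at least four of five counted steps. 88.9 kcal/mol less 1.3 kcal/mol leaves 87.6 kcal/mol; computed: 86.2 kcal/mol; the gap, 1.4 kcal/mol, lies outside the margin.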